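`FC(F)[C:4]#[N+:2][CH2-:6].Fc1cc(F)cc([C:9]#[N:1])c1`

One group is swapped and nothing else. On the cyano carbon C9 of `Fc1cc(F)cc([C:9]#[N:1])c1` sits a 3,5-difluorophenyl ring; in `FC(F)(F)[C:9]#[N:1]` the same carbon carries a trifluoromethyl group. The other molecule, `FC(F)[C:4]#[N+:2][CH2-:6]`, stays as it is, with its methylene end C6 on N2 and the difluoromethyl group on its carbon C4. The whole step for the 3,5-difluorophenyl member is drawn like this: `FC(F)[C:4]#[N+:2][CH2-:6].Fc1cc(F)cc([C:9]#[N:1])c1>>Fc1cc(F)cc([C:9]2=[N:1][CH2:6][N:2]=[C:4]2C(F)F)c1`. Reading across the arrow, C4-C9 forms, and C6-N1 forms in the same step. The product is a five-membered ring with two nitrogens in it. The swapped group stands directly on C9, an atom that takes on a new bond, and one atom away from N1, the other end of the cyano group, which takes on a new bond as well.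

What does the swap do to the barrier? How long are the two new bonds at the transition state in each member? What charge sits on the four reacting atoms? Where does the step end?

Unless something else is named, an energy here is an electronic energy at ωB97M-V/def2-TZVP on geometries from B3LYP-D3(BJ)/def2-SVP in the gas phase and a barrier is counted from the complex of the two partners. In the calculation, from the trifluoromethyl member to the 3,5-difluorophenyl member the barrier in electronic energy above the complex of the two partners at ωB97M-V/def2-TZVP//B3LYP-D3(BJ)/def2-SVP in the gas phase goes up by 6.7 kcal/mol, from 5.8 kcal/mol to 12.5 kcal/mol.

Before the bonds, a word on terms: the charges are IAO charges and the bond orders are of Wiberg's kind, in the IAO basis, at B3LYP-D3(BJ)/def2-SVP. The transition state is early in both members. Start with the bond that ends on the carbon with the swapped group: C4-C9 at the transition state of the trifluoromethyl member, 2.19 Å, is shorter than that bond at the transition state of the 3,5-difluorophenyl member, 2.32 Å. Then the bond to N1, the neighbour of that carbon: C6-N1 at the transition state of the trifluoromethyl member, 2.55 Å, is longer than that bond at the transition state of the 3,5-difluorophenyl member, 2.32 Å. For the 3,5-difluorophenyl member on its own, C4-C9 and C6-N1 are about equally far along at the transition state of the 3,5-difluorophenyl member.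

Charges next, beginning with the two atoms of the cyano group: the charge on C9 at the transition state of the 3,5-difluorophenyl member, 0.11 e, is more positive than that at the transition state of the trifluoromethyl member, 0.04 e, and the charge on N1 at the transition state of the trifluoromethyl member, -0.26 e, is more positive than that at the transition state of the 3,5-difluorophenyl member, -0.29 e. On the two reacting carbons of the other molecule, the charge on C4 at the transition state of the trifluoromethyl member, -0.01 e, is more positive than that at the transition state of the 3,5-difluorophenyl member, -0.05 e, and the charge on C6 at the transition state of the trifluoromethyl member, -0.14 e, is more negative than that at the transition state of the 3,5-difluorophenyl member, -0.11 e.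

Each path ends at its ring product, `Fc1cc(F)cc(C2=NCN=C2C(F)F)c1` and `FC(F)C1=NCN=C1C(F)(F)F`, and the reaction energy in electronic energy between the minima at the two ends of the path at ωB97M-V/def2-TZVP//B3LYP-D3(BJ)/def2-SVP in the gas phase for the 3,5-difluorophenyl member, -60.9 kcal/mol, is higher than that for the trifluoromethyl member, -66.6 kcal/mol.

Does the C4-C9 distance at the transition state go along with the barrier in this pair?

In this pair the lower barrier in electronic energy above the complex of the two partners at ωB97M-V/def2-TZVP//B3LYP-D3(BJ)/def2-SVP in the gas phase goes with the shorter C4-C9 distance at the transition state.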